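I start from the drawing: `COC(=O)[C:2]1=[CH:4][C@H:6]2CC[C@@H:5]1[C:8]2=[O:7]>>COC(=O)[C:2]1=[CH:5]CC[CH:6]=[CH:4]1.[C-:8]#[O+:7]`.

The forecaster pictured a bridged ketone before anything else. I commit to that reading of the drawing. C5 and C6 are the two bridgehead carbons. C8 is the one-carbon bridge between them, and it carries O7 as its carbonyl oxygen. A second bridge is the double bond between C2 and C4, with the ester group on C2. The third bridge is a saturated two-carbon chain. C2 is bonded to C5, and C4 is bonded to C6.

The step drawn here, read from left to right, is a cheletropic loss of carbon monoxide from a cyclic ketone to a diene.

Now I count the changes. C6-C8 breaks and C5-C8 breaks. C8 leaves with O7 as carbon monoxide, and C8-O7 rises to a triple bond. The six-membered ring stays. C4-C2 drops to a single bond. C2-C5 rises to a double bond. C6-C4 rises to a double bond. That leaves a conjugated diene with the ester group on C2.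

Now I follow the forecast. The forecaster reasoned that the double bond would assist the fragmentation. The products should be strongly favoured by the gain in entropy and by the new conjugated diene beside a very stable small molecule. The forecaster judged that this should make the step reasonably accessible. The ester group should lower the barrier modestly, since it could accept electron density as the diene develops. The forecaster expected the ester group to make the two cleavages slightly unequal. C6-C8 should be somewhat longer than C5-C8 at the transition state. Both bonds should be stretched well beyond a normal single bond, and both should still be clearly interacting. The transition state should lie roughly midway between reactant and product, with the diene only partly formed. The forecaster guessed a figure for the barrier and a length for each breaking bond.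

Now the calculation. I take the bonds one at a time. The ketone has a C6-C8 distance of 1.56 Å at the reactant end of the path. Then comes a C6-C8 distance of 2.22 Å at the transition state. The forecast of 2.22 Å for C6-C8 came out exactly right, which counts as a hit.

The other bond starts from a C5-C8 distance of 1.55 Å at the reactant end of the path. Next stands a C5-C8 distance of 2.01 Å at the transition state. The forecast of 2.12 Å for C5-C8 came out 0.11 Å too long, which counts as a hit.

I check the motion at the saddle point next. The calculation locates it with a single imaginary frequency of 485i cm-1. C6-C8 makes up 33% of the stretching of the two breaking bonds in the imaginary mode, and C5-C8 makes up 67% of the stretching of the two breaking bonds in the imaginary mode.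

Next I want the electrons. The bond orders are of Wiberg's kind, in the IAO basis and the charges are IAO charges, at B3LYP-D3(BJ)/def2-SVP. At the breaking bonds I find C6-C8 with a bond order of 0.32 at the transition state and C5-C8 with a bond order of 0.45. Around the ring stand C6-C4 with a bond order of 1.46, C2-C5 with a bond order of 1.31 and C4-C2 with a bond order of 1.34. The departing carbonyl has C8-O7 with a bond order of 2.25. The bridge carbon shows a charge of 0.40 e on C8 at the reactant end of the path and then a charge of 0.20 e on C8 at the transition state.

How far have the breaking bonds come? Taking them singly, C6-C8 has covered 64% of the way to its product bond order, and C5-C8 has covered 51% of the way to its product bond order. On average the two breaking bonds stand at 58% of their change in bond order. On the look of the saddle region, the blind forecast that the transition state would be central holds: this is a central transition state. One more point on the path: along the path the bonds change in one stage.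

Now the energy. What follows is free energy (low modes after Grimme, 1 atm) at ωB97M-V/def2-TZVP on geometries from B3LYP-D3(BJ)/def2-SVP in the gas phase wherever nothing else is named, with each barrier counted from the reactant at its lowest located minimum. The step has a reaction energy in free energy (low modes after Grimme, 1 atm) between the separate, relaxed molecules of the two sides at ωB97M-V/def2-TZVP//B3LYP-D3(BJ)/def2-SVP in the gas phase that comes to -8.2 kcal/mol.

I check the continuum media next. Going from the gas phase to the SMD (solvation model based on density) continuum model of acetonitrile at B3LYP-D3(BJ)/def2-SVP, in electronic energy, raises the barrier, counted from the reactant at its lowest located minimum, by 2.8 kcal/mol. Going from the gas phase to the SMD (solvation model based on density) continuum model of toluene at B3LYP-D3(BJ)/def2-SVP, in electronic energy, raises the barrier, counted from the reactant at its lowest located minimum, by 2.1 kcal/mol.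

How high is the climb itself? The barrier in free energy (low modes after Grimme, 1 atm) above the reactant at its lowest located minimum in the gas phase, always with the saddle point and the minima on both sides as optimised at B3LYP-D3(BJ)/def2-SVP, comes to 29.1 kcal/mol at B3LYP-D3(BJ)/def2-SVP, 29.9 kcal/mol at M06-2X/6-311+G(d,p), 33.6 kcal/mol at PBE0-D3(BJ)/def2-TZVP, 34.4 kcal/mol at ωB97X-D/def2-TZVP and 32.5 kcal/mol at ωB97M-V/def2-TZVP. The blind forecast of 33.0 kcal/mol for the barrier in free energy (low modes after Grimme, 1 atm) above the reactant at its lowest located minimum at ωB97M-V/def2-TZVP//B3LYP-D3(BJ)/def2-SVP in the gas phase came out 0.5 kcal/mol too high, which counts as a hit.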